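`FC(F)(F)[C@H:7]([C@H:1](F)[CH:9]=[CH2:5])[CH:6]=[CH2:3]`

Take the ring of six atoms in which the bonds change, C1, C9, C5, C3, C6 and C7, in the step `FC(F)(F)[C@H:7]([C@H:1](F)[CH:9]=[CH2:5])[CH:6]=[CH2:3]>>FC(F)(F)/[CH:7]=[CH:6]\[CH2:3][CH2:5]/[CH:9]=[CH:1]/F`. C1 carries the fluorine and C7 carries the trifluoromethyl group, and these two atoms are joined in the reactant. Each of them also carries a vinyl group, so the chain runs from one terminal methylene carbon, C5, through C9, C1, C7 and C6 to the other, C3. Read across the arrow, C1-C7 breaks and C5-C3 forms. C9-C1 rises to a double bond, C7-C6 rises to a double bond, C5-C9 drops to a single bond and C6-C3 drops to a single bond. The product is an open chain with two double bonds, one bearing the fluorine and the other bearing the trifluoromethyl group, and the methylene carbons C3 and C5 are bonded to each other at its centre.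

As drawn, from left to right, this step is a Cope rearrangement. In the calculation, the six reacting atoms form a chair at the transition state.

How high does that transition state stand above the reactant? When a synthetic chemist asks for the barrier, which of the several numbers is meant? How far does the figure move from one kind of energy to the next?

The setting, unless another is named: electronic energy, ωB97M-V/def2-TZVP//B3LYP-D3(BJ)/def2-SVP, the gas phase, with a barrier measured from the reactant at its lowest located minimum. The transition state of this step carries a barrier of 40.4 kcal/mol in electronic energy above the reactant at its lowest located minimum at ωB97M-V/def2-TZVP//B3LYP-D3(BJ)/def2-SVP in the gas phase. The vibrations come in next, at their zero point. That version of the climb is a barrier of 39.9 kcal/mol in electronic energy with zero-point energy above the reactant at its lowest located minimum at ωB97M-V/def2-TZVP//B3LYP-D3(BJ)/def2-SVP in the gas phase. As a shift between the two kinds, at B3LYP-D3(BJ)/def2-SVP in the gas phase, electronic energy with zero-point energy in place of electronic energy moves the barrier, counted from the reactant at its lowest located minimum, by 0.5 kcal/mol: the two values count as about the same.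

Enthalpy is the next stop, with a barrier of 39.1 kcal/mol in enthalpy above the reactant at its lowest located minimum at ωB97M-V/def2-TZVP//B3LYP-D3(BJ)/def2-SVP in the gas phase. Seen as a shift, at B3LYP-D3(BJ)/def2-SVP in the gas phase, enthalpy in place of electronic energy lowers the barrier, counted from the reactant at its lowest located minimum, by 1.3 kcal/mol.

Free energy comes next, and the calculation gives a barrier of 42.2 kcal/mol in free energy (harmonic, 1 atm) above the reactant at its lowest located minimum at ωB97M-V/def2-TZVP//B3LYP-D3(BJ)/def2-SVP in the gas phase. Seen as a shift, at B3LYP-D3(BJ)/def2-SVP in the gas phase, free energy (harmonic, 1 atm) in place of electronic energy raises the barrier, counted from the reactant at its lowest located minimum, by 1.8 kcal/mol. The low modes can also be handled another way. That treatment brings a barrier of 41.2 kcal/mol in free energy (low modes after Grimme, 1 atm) above the reactant at its lowest located minimum at ωB97M-V/def2-TZVP//B3LYP-D3(BJ)/def2-SVP in the gas phase.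

The standard state of a free energy for a dissolved substance is the fixed reference concentration at which that free energy is quoted, whereas a gas is quoted at a fixed reference pressure. On that footing the harmonic treatment gives a barrier of 42.2 kcal/mol in free energy (harmonic, 1 M) above the reactant at its lowest located minimum at ωB97M-V/def2-TZVP//B3LYP-D3(BJ)/def2-SVP in the gas phase. The treatment of the low modes gives a barrier of 41.2 kcal/mol in free energy (low modes after Grimme, 1 M) above the reactant at its lowest located minimum at ωB97M-V/def2-TZVP//B3LYP-D3(BJ)/def2-SVP in the gas phase.

Where does the step lead? The step has a reaction energy that comes to -2.4 kcal/mol in electronic energy between the minima at the two ends of the path at B3LYP-D3(BJ)/def2-SVP in the gas phase. It also has a reaction energy that comes to -1.1 kcal/mol in electronic energy between the minima at the two ends of the path at ωB97M-V/def2-TZVP//B3LYP-D3(BJ)/def2-SVP in the gas phase.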